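`FC(F)(F)[C:1](Cc1nc2ccccc2o1)=[O:3].[RuH:6]1<-2<-3<-4<-5<-6(<-[NH2:5]CC[N]1S(c1ccc(C)cc1)(=O)=O)<-[cH]1[c]2(C)[cH]6[c]5(C)[cH]3[c]41C`

Next to Ru6 sit the hydride H6 and the amine nitrogen N5, which carries H5 and one further hydrogen. The ketone partner bears a trifluoromethyl group on its carbonyl carbon C1, and on the other side a methylene leading to a benzoxazole ring. Here is the step: `FC(F)(F)[C:1](Cc1nc2ccccc2o1)=[O:3].[RuH:6]1<-2<-3<-4<-5<-6(<-[NH2:5]CC[N]1S(c1ccc(C)cc1)(=O)=O)<-[cH]1[c]2(C)[cH]6[c]5(C)[cH]3[c]41C>>FC(F)(F)[C@H:1](Cc1nc2ccccc2o1)[OH:3].[Ru:6]1<-2<-3<-4<-5<-6(<-[c]7([cH]2[c]3(C)[cH]6[c]5(C)[cH]47)C)[N](CC[NH:5]1)S(c1ccc(C)cc1)(=O)=O`

In the starting complex Ru6 holds mesitylene and a tosylated ethylenediamine. A neural network potential named OrbMol v2 gave the energies and coordinates. Arrows in the drawing mark ligand atoms that lend electrons to the metal, and neighbouring carbons with arrows are held side-on as one unit. What happens here is a transfer of two hydrogens, one from ruthenium and one from nitrogen, to a carbonyl group. As the drawing has it, C1-H6 and O3-H5 form while Ru6-H6 and N5-H5 break. At the start and at the end the two molecules make up a single complex.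

The forecaster had the structures, the type of step, the method and a remark on the start, but no number. The forecaster reasoned that the trifluoromethyl group left C1 unusually hungry for hydride, while the methylene on the other side added little donation and the benzoxazole nitrogen offered only weak contacts. It judged that the electron-rich arene pushed density into Ru6 and made H6 quite hydridic, and that the sulfonyl group tempered this a little while making H5 on N5 more acidic. It saw a well-matched pair in this, with H5 reaching for O3 while H6 moved to C1 in one concerted ring. It took the start to be an associated complex, already held by a contact between H5 and O3, and it reasoned that the barrier paid only for reorganisation within that complex and stayed low with a ketone this activated. It expected an early saddle point, with the hydride leading the proton, Ru6-H6 only a little stretched and the gap from C1 to H6 still long. It judged the step clearly exothermic, as the end gained a strong carbon-hydrogen bond and an alcohol, and paid with an unsaturated metal amide that donation from N5 and perhaps a hydrogen bond to the alcohol helped to stabilise.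

OrbMol v2 approximates ωB97M-V/def2-TZVPD, and a small network taught at that level on similar steps corrected the electronic energies. The electronic energies include no zero-point energy, and a hydrogen moves in this step. Barriers are counted from the first minimum, in gas-phase electronic energy. The computation yields an activation barrier of 13.6 kcal/mol. One arrangement and conformer of the partners was followed, and a lower one may exist. For the barrier the guess stood at 6.0 kcal/mol, 7.6 kcal/mol too low. Counted from the start, the final form is 3.9 kcal/mol lower. The guess of -11.0 kcal/mol for the end minus the start was 7.1 kcal/mol too low.

Where does the hydride stand in the middle of its move? At the transition state C1-H6 measures 1.47 Å, and Ru6-H6 is 1.73 Å in the transition state. The guess for C1-H6 in the transition state, 1.60 Å, ended up 0.13 Å too long, and on Ru6-H6 in the transition structure the forecaster named 1.70 Å, which is 0.03 Å too short. O3-H5 comes to 1.82 Å at the saddle, and at the saddle point N5-H5 reads 1.03 Å. O3-C1 is 1.24 Å at the saddle point, and at the transition state Ru6-N5 measures 2.13 Å. The angle Ru6-H6-C1 is 151° in the transition state, and at the transition state the angle N5-H5-O3 comes to 149°. Which hydrogen leads? At this saddle point the hydride is in motion, and the proton remains on nitrogen. A stop on the way, at an ion pair in which only the hydride has moved, is not ruled out by this method, and it would mean a second saddle point. No bond lengths are given for the start and the end, as too few were checked.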